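How far along its path does the saddle point of this step lie, and does the step go with the others of its class?

Start at the reactant end of the path, where no bond has started to change, and read the reaction as drawn: `CO[B:6](OC)[CH2:4]/[CH:8]=[CH:7]/Cl.C[CH:1]=[O:3]>>CO[B:6](OC)[O:3][C@@H:1](C)[C@H:7](Cl)[CH:8]=[CH2:4]`. The left side has two molecules. One is the boron compound `COB(C/C=C/Cl)OC`, and the other is acetaldehyde, `CC=O`.

The step drawn here, read from left to right, is an allylboration of an aldehyde.

Now walk along the boron compound atom by atom. B6 carries two methoxy groups, and its third bond goes to the methylene carbon C4. C4 is bonded to C8, which carries one hydrogen. C8 is double-bonded to C7, and C7 carries one hydrogen and the chlorine. The double bond is drawn trans, with C4 and the chlorine on opposite sides of it. In acetaldehyde, C1 carries a methyl group and one hydrogen, and it is double-bonded to O3.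

Then look across the arrow at `[CH2:4]=[CH:8][C@@H:7](Cl)[C@H:1](C)[O:3][B:6](OC)OC`. Two bonds form in this step. C7-C1 forms, joining the chlorine-bearing carbon to the aldehyde carbon. B6-O3 forms, placing the aldehyde oxygen on boron. One bond breaks: C4-B6 breaks, and the carbon chain leaves boron. Three other bonds change their order. C8-C4 rises to a double bond. C7-C8 drops to a single bond. O3-C1 drops to a single bond. These six bond changes belong to the same step.

Now read the product around the reacting atoms. C7 carries the chlorine, one hydrogen, C8 and C1. C1 carries the methyl group, one hydrogen, O3 and C7. C8 and C4 make up a vinyl group on C7, with C4 as its methylene end. B6 keeps its two methoxy groups, and with O3 it has three oxygen atoms around it.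

At the saddle point, C7, C1, O3, B6, C4 and C8 form a ring of six atoms, with the shape of a boat.

How far a bond has come means the share that it has made of its change in Wiberg bond order between the path's two ends; energies are electronic, at B3LYP-D3(BJ)/def2-SVP, in the gas phase, counted from the complex of the two partners.

18.0 kcal/mol up to the saddle point, -35.3 kcal/mol from end to end of the path.

The saddle point has C7-C1 at 2.23 Å (bond order 0.32), B6-O3 at 1.55 Å (bond order 0.71) and C4-B6 at 1.81 Å (bond order 0.61).

At the saddle point the three forming and breaking bonds have come 43% of their way on the mean; its class, 67 steps computed alike, has a median of 38%, with eight of ten from 29% to 45%: this step lies inside that span.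

Up to a reaction energy of -36.4 kcal/mol, their median, these steps make up the more downhill half, with saddle points at a median of 34%; the other half at 43%: in this class the bonds have come less far at the saddle points of the more downhill steps; this step is of the less downhill half.

Three classes computed alike, in the order of their median reaction energies, each with that median and with the median of how far the bonds have come at its saddle points: this step's own class, 67 steps: -36.4 kcal/mol, 38%; 142 steps of the kind a loss of carbon dioxide from a beta-lactone ([2+2] cycloreversion to an alkene): -14.7 kcal/mol, 59%; 509 steps of the kind a Cope rearrangement: -2.0 kcal/mol, 49%.

A next step of this step's class has 9 points to allow for around the class's median: eight of ten or more of its steps keep within that; less far the more downhill that next step is.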